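What happens in the step `C/[N:5]=[N+:9](\C)[N-:4]c1cc(F)cc(F)c1.Cl[C:3]#[CH:8]>>C[N:5]1[N:9](C)[N:4](c2cc(F)cc(F)c2)[C:3](Cl)=[CH:8]1`, and how high is its barrier?

Three groups sit on the three nitrogens of `C/[N:5]=[N+:9](\C)[N-:4]c1cc(F)cc(F)c1`: a methyl group on N5, a methyl group on N9, and on N4 a phenyl ring with a fluorine atom at each meta position. N9 is the middle atom of the chain, with N5 and N4 as its two ends. N5 is drawn with a double bond to N9, N9 carries the formal positive charge, and N4 carries the formal negative charge. The partner `Cl[C:3]#[CH:8]` has a carbon-carbon triple bond, with a chlorine atom on C3 and a hydrogen atom on C8.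

As drawn, from left to right, this step is a 1,3-dipolar cycloaddition of an azimine to an alkyne.

The two ends of the nitrogen chain meet the two carbons of the triple bond. N5, the end with the methyl group, bonds to C8, the carbon with hydrogen, and the new bond N5-C8 forms. N4, the end with the fluorinated ring, bonds to C3, the carbon with chlorine, and the new bond N4-C3 forms. N5-N9 drops to a single bond, and C8-C3 goes from a triple bond to a double bond. N9-N4 is drawn as a single bond on both sides. At the saddle point the reacting atoms N5, N9, N4, C3 and C8 form a ring of five atoms.

The product `C[N:5]1[N:9](C)[N:4](c2cc(F)cc(F)c2)[C:3](Cl)=[CH:8]1` has a new ring closed by N5-C8 and N4-C3, with its double bond between C3 and C8. In it C3 bears chlorine, C8 hydrogen, N4 the fluorinated ring, and N5 and N9 a methyl group each, and no atom carries a formal charge.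

Both barriers are electronic energies in the gas phase, counted from the separated molecules, on geometries from B3LYP-D3(BJ)/def2-SVP. The barrier of this step: 20.7 kcal/mol at B3LYP/def2-SVP; 11.6 kcal/mol at B3LYP-D3(BJ)/def2-SVP; the move, -9.1 kcal/mol. Eight of ten of the 255 steps of its class computed alike show a move between -10.2 kcal/mol and -7.4 kcal/mol, with a median of -8.8 kcal/mol: this step lies inside that span. The barrier at B3LYP/def2-SVP with the class's median added came within 1.4 kcal/mol of the barrier at B3LYP-D3(BJ)/def2-SVP in eight of ten or more of these steps: allow for as much on a next step of the class. Held against this step: the sum, 11.9 kcal/mol, lies 0.3 kcal/mol from the barrier at B3LYP-D3(BJ)/def2-SVP, 11.6 kcal/mol: inside the allowance.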